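`F[CH:3]1[CH:7]=[CH:4][CH:5]=[CH:2]1>>F[C:3]1=[CH:7][CH:4]=[CH:5][CH2:2]1`

`COC(=O)[CH:3]1[CH:7]=[CH:4][CH:5]=[CH:2]1>>COC(=O)[C:3]1=[CH:7][CH:4]=[CH:5][CH2:2]1`

Taken from left to right as drawn, the one reaction is a [1,5]-sigmatropic hydrogen shift and so is the other.

Both members have the same five-membered carbon ring, with C3 joined to C7 and C2. On the left-hand side of each stands the substituted ring with H3 and the group both on C3, and with double bonds C7-C4 and C5-C2. On the right-hand side stands its isomer, with the former H3 on C2 and the group alone on C3. H3-C2 forms and H3-C3 breaks. C3-C7 rises to a double bond, C4-C5 rises to a double bond, C7-C4 drops to a single bond, and C5-C2 drops to a single bond. One group differs: a fluorine atom in the fluoro member, and a methoxycarbonyl group, bound through its carbonyl carbon, in the methoxycarbonyl member. On both sides of each reaction that group sits directly on C3, itself an atom whose bonds change, with C2 and C7 next to it.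

Reactants and products keep their gas-phase structures, and the solvent model is applied to these in a single-point calculation; either member's reaction energy is a difference between the reactant and the product, each at its lowest located minimum: right-hand side less left-hand side; reaction energies are ranked with their signs, the more negative being the lower, and not ranked at 1.0 kcal/mol or less apart; the four reaction energies are electronic energies, computed at B3LYP-D3(BJ)/def2-SVP.

Taken in the gas phase, the reaction energy is -7.0 kcal/mol in the fluoro member's case and -8.3 kcal/mol in the methoxycarbonyl member's: a difference of 1.3 kcal/mol, and the methoxycarbonyl member lies lower.

The fluoro member has a reaction energy of -6.6 kcal/mol in a conductor-like polarizable continuum model of toluene, the methoxycarbonyl member one of -8.3 kcal/mol: the methoxycarbonyl member is lower in reaction energy by 1.7 kcal/mol.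

The methoxycarbonyl member's reaction energy less the fluoro member's equals the energy of an exchange on paper, in which the methoxycarbonyl member's reaction runs forwards and the fluoro member's backwards.

Putting the conductor-like model of toluene in place of the gas phase shifts the fluoro member's reaction energy by +0.4 kcal/mol and the methoxycarbonyl member's by 0.0 kcal/mol; the difference reads -1.3 kcal/mol in the gas phase and -1.7 kcal/mol in the conductor-like model of toluene and so changes by 0.4 kcal/mol.

For this class the count runs over 146 pairs, which draw on 105 reactions: one reaction energy shifts by 0.2 kcal/mol and a pair's difference by 0.2 kcal/mol (median sizes); in eight pairs out of ten the difference changes by 0.4 kcal/mol at most; of 81 pairs with a lower member in the gas phase, that member is still the lower in the conductor-like model of toluene in 71, the other one in none, and the call is too close in 10; this pair is part of that count.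

For one more pair from the class, take the difference in the conductor-like model of toluene to be its value in the gas phase: within 0.4 kcal/mol of that value eight times out of ten; the lower member stays the lower in 71 of 81 pairs that can be ranked; here the difference is no steadier than a single reaction energy, whose median shift is 0.2 kcal/mol against 0.2 kcal/mol; whether the continuum model is right in itself, these counts do not say.

For this pair the rule is off by 0.4 kcal/mol, a miss within the 0.4 kcal/mol that covers eight pairs in ten; the methoxycarbonyl member stays the lower member, in the gas phase and in the conductor-like model of toluene.

How often such an estimate holds was counted on some computed cases of the class; for further cases it may hold less often.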